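`C[N:2](C)Cc1ccco1.C[CH2:4][Cl:5]`

N2 in `C[N:2](C)Cc1ccco1` carries two methyl groups and a methylene that links it to a furan ring, while C4 in `C[CH2:4][Cl:5]` carries one methyl group and Cl5. The furan ring has five ring atoms, one of them oxygen. N2 ends with four carbon neighbours and a positive formal charge in `C[N+:2](C)(Cc1ccco1)[CH2:4]C`, and Cl5 ends as `[Cl-:5]`. N2-C4 forms and C4-Cl5 breaks. As drawn, from left to right, this step is a Menshutkin reaction (an amine with an alkyl halide).

From the structures, one would expect a climb shaped by both partners. The forecaster reasoned that the furan arm would make N2 a slightly weaker nucleophile than a simple amine with three alkyl groups. It expected chloride to be a moderate leaving group. It thought that the carbon-chlorine bond would be fairly strong and would keep the barrier up. The forecaster pictured the primary carbon as open to attack from the back, with its one methyl group getting only mildly in the way.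

What about the course of the bond changes? The forecaster argued that the two changes should be coupled, and that neither should precede the other. It reasoned that ions formed from neutral partners should put the transition state toward the product side, so it expected a late one. The path was expected to run as one continuous stage through a single saddle point.

From here on, energies are given in electronic energy at B3LYP-D3(BJ)/ma-def2-SVP (with p functions on hydrogen) in a conductor-like polarizable continuum model of acetonitrile, unless something else is named, and a barrier is counted from the complex of the two partners; the geometries were optimised in that medium too. Likewise, by bond order is meant the Wiberg bond order in the IAO basis.

Take N2, C4 and Cl5: 2% into the stretch of the path in which the bonds change, the electronic energy at B3LYP-D3(BJ)/ma-def2-SVP (with p functions on hydrogen) in a conductor-like polarizable continuum model of acetonitrile stands at 3.3 kcal/mol above the complex of the two partners; N2-C4 is 2.69 Å long (bond order 0.04), C4-Cl5 is 1.93 Å long (0.86).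

Where does the transition state lie? The transition state lies at 39% of the stretch of the path in which the bonds change. Around C4, 39% into the stretch of the path in which the bonds change, the electronic energy at B3LYP-D3(BJ)/ma-def2-SVP (with p functions on hydrogen) in a conductor-like polarizable continuum model of acetonitrile stands at 10.6 kcal/mol above the complex of the two partners; N2-C4 is 2.32 Å long (bond order 0.27), C4-Cl5 is 2.32 Å long (0.49). The point at 39% of that stretch is not the path's end: its energy stands 37.5 kcal/mol above the minimum at the product end of the path. The step shows a -26.9 kcal/mol reaction energy in electronic energy between the minima at the two ends of the path at B3LYP-D3(BJ)/ma-def2-SVP (with p functions on hydrogen) in a conductor-like polarizable continuum model of acetonitrile. The blind forecast that the transition state would be late does not hold: judged by how far the bond changes have come at the transition state, 39% on average (under 40% early, over 60% late), the transition state is early; the per cent of the stretch says where it lies on the way, which is another measure.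

Do N2-C4 and C4-Cl5 change together or one after the other? N2-C4 reaches half of its change at 56% of the stretch of the path in which the bonds change. C4-Cl5 reaches half of its change at 40% of that stretch. The blind forecast that the two bonds would change together along the path has the numbers leaning against it: they put C4-Cl5 ahead, though not by enough on every measure for a firm call. On the course of the path, the forecast that the path would run in one stage holds: the path has a single stage.

How high is the climb? The calculation arrives at a barrier of 17.6 kcal/mol in electronic energy above the complex of the two partners at ωB97M-V/def2-TZVP//B3LYP-D3(BJ)/ma-def2-SVP (with p functions on hydrogen) in a conductor-like polarizable continuum model of acetonitrile. The path's own energies carry a barrier of 10.6 kcal/mol in electronic energy above the complex of the two partners at B3LYP-D3(BJ)/ma-def2-SVP (with p functions on hydrogen) in a conductor-like polarizable continuum model of acetonitrile. The blind forecast of 25.0 kcal/mol for the barrier in electronic energy above the complex of the two partners at B3LYP-D3(BJ)/ma-def2-SVP (with p functions on hydrogen) in a conductor-like polarizable continuum model of acetonitrile came out 14.4 kcal/mol too high.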